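`Fc1ccc(/[CH:3]=[CH:9]/[CH:2]=[CH2:8])cc1.N#C[C:1]#[CH:5]>>N#C[C:1]1=[CH:5][C@H:3](c2ccc(F)cc2)[CH:9]=[CH:2][CH2:8]1`

`CC/[CH:3]=[CH:9]/[CH:2]=[CH2:8].N#C[C:1]#[CH:5]>>CC[C@H:3]1[CH:9]=[CH:2][CH2:8][C:1](C#N)=[CH:5]1`

As drawn, from left to right, either reaction is a Diels-Alder reaction with an alkyne as the dienophile.

The 4-fluorophenyl member and the ethyl member differ at a single position: the group on C3 is a 4-fluorophenyl group in the one and an ethyl group in the other. Everything else in the two drawings is the same. Each diene is an open chain of four carbons, C8, C2, C9 and C3, with double bonds C8-C2 and C9-C3 joined by the single bond C2-C9. C8 is a methylene end, and C3 is the other end of the chain. The partner in both reactions is one and the same alkyne, with C1 and C5 as its two carbons; C1 carries a cyano group and C5 a hydrogen. Two bonds form, C8-C1 and C3-C5, and no bond breaks as drawn. C8-C2 drops to a single bond, as does C9-C3, and C2-C9 rises to a double bond. C1-C5 is drawn triple on the left and double on the right. The changed group is bonded directly to C3, an atom that gains a bond in the reaction. Each product is a six-membered ring of C1, C5, C3, C9, C2 and C8, with ring double bonds C1-C5 and C2-C9. In that ring C8 is a methylene carbon, C1 keeps the cyano group, and C3 is a stereocentre bearing a hydrogen and the group of its member.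

The barriers are given at B3LYP-D3(BJ)/def2-SVP, in the gas phase, all of them; for either member a barrier is the height above the separated molecules; both kinds of energy are computed on one set of geometries, optimised at B3LYP-D3(BJ)/def2-SVP, with the harmonic frequencies from there; a gap is called only where it is larger than 1.0 kcal/mol; a free energy here means 298.15 K and an ideal gas at 1 atm for every molecule; two freely moving molecules have become one body at the saddle point, which trades translation and rotation for vibration, and the free energy counts this trade where the electronic energy does not.

In electronic energy, the 4-fluorophenyl member has a barrier of 14.1 kcal/mol and the ethyl member one of 13.4 kcal/mol; the gap, 0.7 kcal/mol, is too close to call.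

In free energy the barrier is 26.6 kcal/mol for the 4-fluorophenyl member and 25.5 kcal/mol for the ethyl member; the ethyl member's is the lower by 1.1 kcal/mol.

Going from electronic energy to free energy, the barrier of the 4-fluorophenyl member moves by +12.5 kcal/mol, that of the ethyl member by +12.1 kcal/mol; the gap between the two, counted as the ethyl member's barrier less the 4-fluorophenyl member's, changes from -0.7 kcal/mol to -1.1 kcal/mol, by 0.4 kcal/mol.

Across 215 counted pairs of 239 reactions in this class, the median size of a barrier's move is 12.5 kcal/mol, that of a gap's move 0.4 kcal/mol; 0.7 kcal/mol or less is the move of eight gaps in ten; of the 138 pairs whose gap is called in electronic energy, the order in free energy is the same in 126, the reverse in none and too close to call in 12; this pair is among those counted.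

When a further pair of the class is taken up, the gap in free energy is estimated as the gap in electronic energy, plus or minus 0.7 kcal/mol in eight cases of ten; the barriers themselves move at least twice as far: 12.5 kcal/mol in the median against 0.4 kcal/mol; the 0.7 kcal/mol comes from the spread of the gaps' moves and says nothing of the error of the harmonic treatment.

The gap of this pair moves by 0.4 kcal/mol, which lies within the 0.7 kcal/mol that covers eight cases of ten; too close to call in electronic energy, the pair's order is called in free energy: the ethyl member has the lower barrier.

How often such an estimate holds was counted on some computed cases of the class; for further cases it may hold less often.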